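Question: follow the cycloaddition of `COc1ccc(/C=[N+](/C)[O-])cc1` with `C#CC(F)(F)F` along its computed path, and say where the transition state lies, what the climb costs, and where the two new bonds stand at the top and at the end.

Answer. Begin at the reactant end, with both molecules as drawn. The labelled form of one partner is `COc1ccc(/[CH:3]=[N+:1](/C)[O-:5])cc1`. In it C3 carries the methoxyphenyl ring and one hydrogen and is drawn with a double bond to N1. N1 bears a methyl group and a formal positive charge, and it is bonded to O5, which bears the formal negative charge. The other partner is `FC(F)(F)[C:2]#[CH:4]`. Here C2 carries the trifluoromethyl group and is drawn with a triple bond to C4, the carbon with the hydrogen.

The product is `COc1ccc([C@H:3]2[N:1](C)[O:5][CH:4]=[C:2]2C(F)(F)F)cc1`, and it holds a ring made of C3, N1, O5, C4 and C2. Reading the two sides against each other gives the list of changes. C3-C2 forms, and O5-C4 forms. C3-N1 drops to a single bond. In the alkyne, C2-C4 keeps a double bond out of its triple bond. The formal charges on N1 and O5 are gone in the product. The trifluoromethyl group ends up on the ring carbon next to C3, and O5 is joined to the carbon that bears hydrogen. At the transition state the reacting atoms form a ring of five atoms.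

Three things are open. Does the path run through one stage or through several? Where in the stretch of bond changes does the top of the energy profile lie? How long are the new bonds there, and how long are they at the product end?

Two conventions are needed to go on. For the bonds, the charges are IAO charges and the bond orders are of Wiberg's kind, in the IAO basis. For the energies, energies are given in electronic energy at B3LYP-D3(BJ)/def2-SVP in the gas phase, unless something else is named, and a barrier is counted from the complex of the two partners.

On the number of stages, the path has a single stage. That leaves one saddle point to find, and judged by how far the bond changes have come, the transition state is early.

Now look at the five reacting atoms at that saddle point, and at the two gaps that are to close. In the calculation, 41% into the stretch of the path in which the bonds change, the electronic energy at B3LYP-D3(BJ)/def2-SVP in the gas phase stands at 14.1 kcal/mol above the complex of the two partners; C3-C2 is 2.30 Å long (bond order 0.27), O5-C4 is 1.97 Å long (0.39). How far along the path does each new bond reach the midpoint of its change? For the carbon-carbon bond, C3-C2 is half changed at 58% of the stretch of the path in which the bonds change; for the carbon-oxygen bond, O5-C4 is half changed at 53% of that stretch.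

The height of the top is the cost of the step. The geometry's own method yields a barrier in electronic energy above the complex of the two partners at B3LYP-D3(BJ)/def2-SVP in the gas phase that comes to 14.1 kcal/mol. On the same geometries, the second method returns a barrier in electronic energy above the complex of the two partners at ωB97M-V/def2-TZVP//B3LYP-D3(BJ)/def2-SVP in the gas phase that comes to 16.1 kcal/mol.

What remains is the product end of the path, where the ring is to be read as a ring with its two new bonds in place. The things to look at are again the two lengths, their bond orders, and the energy relative to the starting complex. Computed for this end, 98% into the stretch of the path in which the bonds change, the electronic energy at B3LYP-D3(BJ)/def2-SVP in the gas phase stands at 29.6 kcal/mol below the complex of the two partners; C3-C2 is 1.61 Å long (bond order 0.92), O5-C4 is 1.38 Å long (1.06).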